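A discussion of this case has to begin with what the forecaster had in front of it: two structures, the bonds that change, the level, the medium and the question asked. It had no number of the calculation. What it lacked was any measure of how high the climb is, how long the two forming bonds are at the transition state, and where that transition state lies on the path. On each of these it had to commit itself from the drawings alone.

Partner A is `CC[CH:9]=[C:5]=O`, which bears C5 and C9, and partner B is `[O:3]=[CH:8]c1cc(F)cc(F)c1`, which bears O3 and C8. C9 carries the ethyl group of partner A, and C5 is joined by double bonds to C9 and to an oxygen atom. C8 is the carbonyl carbon of partner B, joined to O3 and to an aryl ring with two fluorine atoms. C9-C8 and C5-O3 are the new bonds, C9-C5 drops to a single bond and C8-O3 drops to a single bond. The product as drawn contains a four-membered ring.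

The forecaster reasoned that C5 should be the electrophilic site of partner A. It thought that O3 would approach C5 as a lone-pair donor, so that this carbon-oxygen bond would lead the way. The forecaster judged C8 and C9 to be only modestly activated, and it expected C9-C8 to form much later. From that contrast it expected C5-O3 to be short at the transition state, while C9-C8 should still be long. The forecaster reasoned that the two fluorine atoms would make C8 a better electrophile and O3 a weaker donor. It expected these two effects to offset each other roughly. The ethyl group on C9 should add some cost at the forming carbon-carbon bond, and the new ring should add more. The forecaster concluded that the transition state would not be cheap, and it settled on a figure for the barrier. The forecaster pictured one bond largely made and the other only beginning, and it concluded that the transition state would be central.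

Now the optimised structures. The saddle point of this step has a single imaginary frequency of 259i cm-1. Its geometry shows a C5-O3 distance of 1.62 Å at the transition state. The forecast of 1.85 Å for C5-O3 is 0.23 Å longer than the calculated value. For the carbon-carbon contact there stands a C9-C8 distance of 2.56 Å. The forecast of 2.35 Å for C9-C8 is 0.21 Å shorter than the calculated value. The same two contacts then appear as a C9-C8 distance of 1.55 Å at the product end of the path and a C5-O3 distance of 1.37 Å.

Bond orders are Wiberg bond orders in the IAO basis and charges are IAO charges, at B3LYP-D3(BJ)/def2-SVP. The two forming bonds show a bond order of 0.59 for C5-O3 at the transition state and a bond order of 0.25 for C9-C8. The remaining two changing bonds show a bond order of 1.37 for C9-C5 and a bond order of 1.37 for C8-O3. Expressed as progress, C5-O3 stands at 56% of its change in bond order, and C9-C8 stands at 26% of its change in bond order. The two forming bonds have made 41% of their change in bond order on average. In the motion across the saddle point, of the stretching of the two forming bonds in the imaginary mode, C5-O3 makes up 83%. Along the path C5-O3 changes before C9-C8. Turning to the place of the transition state on the path, the blind forecast that the transition state would be central holds: the transition state is central.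

Charge moves as well. Between the two molecules, partner A has taken up 0.07 e of charge at the transition state, and partner B has given up 0.07 e of charge at the transition state. C9 carries a charge of -0.35 e on C9 at the reactant end of the path and then a charge of -0.28 e on C9 at the transition state. C8 carries a charge of 0.26 e on C8 at the reactant end of the path and then a charge of 0.18 e on C8 at the transition state.

The question of energy comes next. What follows is electronic energy at ωB97X-D/def2-SVP on geometries from B3LYP-D3(BJ)/def2-SVP in the gas phase wherever nothing else is named, with each barrier counted from the separated molecules. Among the frontier orbitals of the two partners, the gap from the HOMO of partner A to the LUMO of partner B at B3LYP-D3(BJ)/def2-SVP, 3.9 eV, is smaller than the gap from the HOMO of partner B to the LUMO of partner A at B3LYP-D3(BJ)/def2-SVP, 6.5 eV. Over the whole step there stands a reaction energy of -37.0 kcal/mol in electronic energy between the separate, relaxed molecules of the two sides at ωB97X-D/def2-SVP//B3LYP-D3(BJ)/def2-SVP in the gas phase. Bending each partner into its shape at the saddle point carries a cost: the electronic distortion energy of partner B at B3LYP-D3(BJ)/def2-SVP in the gas phase, 5.3 kcal/mol, is smaller than that of partner A, 24.2 kcal/mol. The 24.2 kcal/mol of electronic energy to distort partner A, the 5.3 kcal/mol of electronic energy to distort partner B and the electronic interaction energy of -13.2 kcal/mol between them add up to the barrier of 16.3 kcal/mol in electronic energy above the separated molecules at B3LYP-D3(BJ)/def2-SVP in the gas phase. For the climb itself the calculation has a barrier in electronic energy above the separated molecules at ωB97X-D/def2-SVP//B3LYP-D3(BJ)/def2-SVP in the gas phase that comes to 21.6 kcal/mol. The blind forecast of 34.0 kcal/mol for the barrier in electronic energy above the separated molecules at ωB97X-D/def2-SVP//B3LYP-D3(BJ)/def2-SVP in the gas phase lies 12.4 kcal/mol over the calculated value.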